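Both paths start from `c1cc([C:2]([O:6][CH2:4][CH:5]=[CH2:9])=[CH2:3])co1` and both end at `c1cc([C:2](=[O:6])[CH2:3][CH2:9][CH:5]=[CH2:4])co1`. If the ends are shared, what is left to differ? A sceptic begins by reading the structures and listing what must happen on any path at all. C2 carries the furan ring, the oxygen O6 and the methylene end C3. O6 is bonded to C4, C4 to C5, and C5 to the methylene end C9. C3-C9 forms and O6-C4 breaks. C2-O6 rises to a double bond and C4-C5 rises to a double bond. C3-C2 drops to a single bond and C5-C9 drops to a single bond. That list is the same for both paths, atom for atom. The reacting atoms form a ring of six atoms at the transition state, and the paths go by the name of that ring: boat on one, chair on the other.

A name is still short of a number. Three questions stay open. Where do the changing bonds stand at each transition state? How high is each barrier? And does anything in the geometry go along with the barrier?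

Take the boat path. What must be known is the position of the two bonds that are made and broken, and the optimised structure has lengths of 2.40 Å for C3-C9 and 1.94 Å for O6-C4 at the boat transition state. A length says where the atoms stand; how far a bond has come calls for a bond order. Here, the bond orders are of Wiberg's kind, in the IAO basis, at B3LYP-D3(BJ)/def2-SVP. On this measure, on average the two forming and breaking bonds stand at 43% of their change in bond order at the boat transition state.

The chair path faces the same questions. Its saddle point has lengths of 2.30 Å for C3-C9 and 1.87 Å for O6-C4 at the chair transition state. On the same measure, on average the two forming and breaking bonds stand at 41% of their change in bond order. Does either saddle point stand nearer one end of its path? The transition state is central in both paths.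

Now the energies, and the terms of the count have to stand in place beforehand: energies are given in electronic energy at ωB97M-V/def2-TZVP//B3LYP-D3(BJ)/def2-SVP in the gas phase, unless something else is named, and a barrier is counted from the reactant at its lowest located minimum. Do the two paths end at the same depth? The reaction energy in electronic energy between the separate, relaxed molecules of the two sides at ωB97M-V/def2-TZVP//B3LYP-D3(BJ)/def2-SVP in the gas phase on the chair path, -20.7 kcal/mol, and that on the boat path, -20.7 kcal/mol, are about the same. What, then, of the climb to each saddle point? Going from the chair path to the boat path raises the barrier in electronic energy above the reactant at its lowest located minimum at ωB97M-V/def2-TZVP//B3LYP-D3(BJ)/def2-SVP in the gas phase by 4.8 kcal/mol, from 29.5 kcal/mol to 34.3 kcal/mol. With both barriers in hand, the chair path is favoured over the boat path, of the paths computed. Is there a second pair of barriers to set beside these? The barrier in electronic energy above the reactant at its lowest located minimum at B3LYP-D3(BJ)/def2-SVP in the gas phase on the boat path, 28.9 kcal/mol, is higher than that on the chair path, 25.0 kcal/mol.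

What sets the two transition states apart? Start with the bond being made: C3-C9 at the chair transition state, 2.30 Å, is shorter than that bond at the boat transition state, 2.40 Å. How far have the bonds come overall? The mean share of their change in bond order that the two forming and breaking bonds have made at the chair transition state, 41%, and that at the boat transition state, 43%, are about the same. How evenly is the change shared out between them? The synchronicity at the chair transition state, 0.82, is larger than that at the boat transition state, 0.70. Looking inside the boat structure, at the boat transition state, O6-C4 is further along than C3-C9. That leaves the bond being broken: O6-C4 at the boat transition state, 1.94 Å, is longer than that bond at the chair transition state, 1.87 Å. Does the O6-C4 distance at the transition state go along with the barrier in this pair?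

In this pair the lower barrier in electronic energy above the reactant at its lowest located minimum at ωB97M-V/def2-TZVP//B3LYP-D3(BJ)/def2-SVP in the gas phase goes with the shorter O6-C4 distance at the transition state.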